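`N#C[C@H:6]1[C:7](=O)[CH:9]=[C:8]1c1ccoc1`

Both paths start from the same skeleton, a four-membered ring made of C6, C7, C9 and C8. C7 carries the ketone oxygen. C6 carries the cyano group and one hydrogen. C8 carries the furan ring, and C9 carries one hydrogen and is double-bonded to C8. Written out with atom labels, the E-alkene path runs `N#C[C@H:6]1[C:7](=O)[CH:9]=[C:8]1c1ccoc1>>N#C/[CH:6]=[C:8](/c1ccoc1)[CH:9]=[C:7]=O`, and the Z-alkene path runs `N#C[C@@H:6]1[C:7](=O)[CH:9]=[C:8]1c1ccoc1>>N#C/[CH:6]=[C:8](\c1ccoc1)[CH:9]=[C:7]=O`.

The bond changes are the same on both paths. C7-C6 breaks, and the ring opens. C8-C6 rises to a double bond, C9-C8 drops to a single bond, and C7-C9 rises to a double bond. One bond breaks, and the other changes are shifts in bond order between atoms that stay joined. The open chain runs from C6 through C8 and C9 to C7 and on to the oxygen, with a ketene at one end. The cyano group stays on C6, and the furan ring stays on C8.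

The fork lies in the new alkene between C6 and C8, and the two paths go by its name. The E-alkene path ends at `N#C/[CH:6]=[C:8](\[CH:9]=[C:7]=O)c1ccoc1`, the Z-alkene path at `N#C/[CH:6]=[C:8](/[CH:9]=[C:7]=O)c1ccoc1`. The drawn starting structures, `N#C[C@H:6]1[C:7](=O)[CH:9]=[C:8]1c1ccoc1` and `N#C[C@@H:6]1[C:7](=O)[CH:9]=[C:8]1c1ccoc1`, differ only in the handedness at C6: they are mirror images, and either enantiomer can take either path.

In what comes, by bond order is meant the Wiberg bond order in the IAO basis, at B3LYP-D3(BJ)/def2-SVP. Three questions are open for a chemist looking at this ring. How far has the breaking bond stretched at each transition state? How high is each barrier? Do the two open products differ in energy?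

Take the E-alkene path. Its saddle point has C7-C6 measuring 2.18 Å at the E-alkene transition state. Turning to the Z-alkene path, the optimised structure has C7-C6 measuring 2.14 Å at the Z-alkene transition state.

Now the energy needed to reach those two structures. Unless something else is named, an energy here is an electronic energy at ωB97M-V/def2-TZVP on geometries from B3LYP-D3(BJ)/def2-SVP in the gas phase, and a barrier is counted from the minimum at the reactant end of the path. In the calculation, from the Z-alkene path to the E-alkene path the barrier in electronic energy above the minimum at the reactant end of the path at ωB97M-V/def2-TZVP//B3LYP-D3(BJ)/def2-SVP in the gas phase goes up by 3.0 kcal/mol, from 21.1 kcal/mol to 24.1 kcal/mol. Reading the two side by side, the Z-alkene path is favoured over the E-alkene path, of the paths computed.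

Where do the two transition states stand relative to each other? Start with the breaking bond: C7-C6 at the Z-alkene transition state, 2.14 Å, is shorter than that bond at the E-alkene transition state, 2.18 Å. Placed along its own path, the Z-alkene transition state is central, and the E-alkene transition state is late.

What about the two open products? The reaction energy in electronic energy between the minima at the two ends of the path at ωB97M-V/def2-TZVP//B3LYP-D3(BJ)/def2-SVP in the gas phase on the Z-alkene path, -1.7 kcal/mol, and that on the E-alkene path, -2.2 kcal/mol, are about the same.

A second pair of barriers remains to be set beside the ones above. One is a 17.2 kcal/mol barrier in electronic energy above the minimum at the reactant end of the path at B3LYP-D3(BJ)/def2-SVP in the gas phase on the Z-alkene path. The other is a 21.3 kcal/mol barrier in electronic energy above the minimum at the reactant end of the path at B3LYP-D3(BJ)/def2-SVP in the gas phase on the E-alkene path.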